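`CC(=O)[N:5]=[S@:9](c1cccnc1)[CH2:2][C:7](C)=[CH2:3]`

C3-N5 is the bond to be made and C2-S9 the bond to be broken in `CC(=O)[N:5]=[S@:9](c1cccnc1)[CH2:2][C:7](C)=[CH2:3]>>CC(=O)[N:5]([CH2:3][C:7](C)=[CH2:2])[S:9]c1cccnc1`. As drawn, from left to right, this step is a [2,3] rearrangement of an allyl sulfilimine to an N-allyl sulfenamide. The molecule on the left is drawn without formal charges, and its sulfur S9 is a stereocentre of specified configuration. S9 holds three groups there: N5 through a drawn double bond, a pyridine ring joined at the position meta to the ring nitrogen, and the methylene carbon C2 of the allyl chain. N5 bears an acetyl group on this side, and it has no bond to the allyl chain. Along that chain, C2 is a saturated methylene, C7 is the central carbon and carries a methyl group, and C3 is the terminal methylene, joined to C7 by the drawn double bond. The molecule on the right is a sulfenamide. Its nitrogen N5 holds three groups: the acetyl group, S9 and the new partner C3. S9 now has two neighbours, N5 and the pyridine ring, and the drawing marks no stereocentre at it. The sulfur-nitrogen link, double on the left, is drawn single on the right. In the chain, C3-C7 drops to a single bond and C7-C2 rises to a double bond. C2 is the terminal methylene of the product, and C3 is the methylene attached to nitrogen. Everything here is at B3LYP-D3(BJ)/def2-SVP in the gas phase, the geometries and harmonic frequencies too; a reaction energy here is the product side's energy less the reactant side's, taken between the reactant and the product, each at its lowest located minimum; in this class one molecule becomes another. This step has an electronic reaction energy of -31.8 kcal/mol; with zero-point energy it stands at -30.6 kcal/mol: a correction of +1.2 kcal/mol. The correction is a change in zero-point energy, the energy that every vibration keeps even at absolute zero: as many molecules leave as entered, and what changes is how stiff the vibrations are. For the 17,607 computed steps of whatever class in which one molecule becomes another, the largest with 26 non-hydrogen atoms, the corrections centre on a median of 0.0 kcal/mol, with four in five between -0.9 kcal/mol and +1.9 kcal/mol; for any such step of a class not counted here the rule by the count of molecules lets the electronic reaction energy stand as the estimate; margin 1.9 kcal/mol. Among 70 counted steps of this class the median correction is +1.1 kcal/mol; +0.6 kcal/mol to +1.3 kcal/mol holds four in five; the step told here stands inside that range. The class's own rule puts the reaction energy with zero-point energy of a further step of the class at its electronic reaction energy plus 1.1 kcal/mol, margin 0.5 kcal/mol, that range's farthest reach from its median, which covers at least four in five of the counted steps; such a margin covers the correction alone and says nothing of how accurate either reaction energy is. On this step the rule by the count of molecules adds nothing: -31.8 kcal/mol against -30.6 kcal/mol computed, 1.2 kcal/mol apart, inside the count's margin of 1.9 kcal/mol. With the class's median instead, -31.8 kcal/mol plus 1.1 kcal/mol makes -30.7 kcal/mol, 0.1 kcal/mol away from the computed -30.6 kcal/mol, inside the class's margin of 0.5 kcal/mol; of the two the class's rule lands nearer. The def2-SVP basis is too small for the bonds of oxidised sulfur. With the geometries unchanged, a better level, ωB97M-V/def2-TZVP, gives this step an electronic reaction energy of -23.8 kcal/mol.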